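How high is the barrier when a side-on alkene on a cationic rhodium centre takes up a hydride? Consider the step: `[RhH2+:5]<-1<-2(<-[CH2:1]=[CH:3]1C[C@H](c1cocc1)Nc1ccccc1)(<-[OH]C)<-[P:4](C)(C)CCC[P:6]2(C)C>>[RhH+:5]<-1([C@@H:3](C[C@@H](Nc2ccccc2)c2ccoc2)[CH3:1])(<-[P:6](C)(CCC[P:4]1(C)C)C)<-[OH]C`. The drawing shows an insertion of an alkene into one rhodium-hydrogen bond of a cationic dihydride. Arrows mark atoms through which ligands lend electrons to the metal, and arrows from neighbouring carbons stand together for one side-on hold. Behind the structures and energies stands OrbMol v2, a neural network potential. Rh5 holds H5, a second hydride and the alkene C1-C3 side-on, and C3 carries a methylene leading to a carbon that bears a phenylamino group and a furan ring. P4 and P6 close a six-membered ring with Rh5. In the starting complex Rh5 bears bis(dimethylphosphino)propane and methanol. The whole bears one positive charge, and the counterion was left out. At the start the alkene is already lined up with the bond from Rh5 to H5.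

The forecast was made blind: its author saw the kind of step, the drawing and a short note on the start, and no number. The forecaster took the metal for a cationic trivalent centre whose alkene needed no reorganisation first, with H5 only having to slide across to C1 while C3 tightened onto Rh5. Hydrides, the forecaster reasoned, migrated easily because their spherical orbital kept overlap throughout the shift, and the positive charge made the alkene more electrophilic, so a small barrier and a tight four-centre saddle point seemed likely. The small methyl groups on phosphorus added little crowding, and the chain on C3 was thought to add only some strain as the secondary alkyl formed, with the amine and furan arms remote. Trading a metal-hydrogen bond and an alkene pi bond for a carbon-hydrogen bond and a metal-carbon sigma bond looked favourable, yet the step left an unsaturated five-coordinate centre, partly rescued by an agostic contact or by the alcohol holding on more tightly, so the forecaster settled on a fair but limited release of energy. The saddle point was placed early to middling, with H5 still clearly held by the metal as its bond to Rh5 stretched.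

OrbMol v2 imitates ωB97M-V/def2-TZVPD, and a small network trained at that level on similar steps corrected the electronic energies. Electronic energies contain no zero-point energy, and a hydrogen moves in this step. Gas-phase electronic energy is meant, counted from the first minimum. The calculation shows a barrier that comes to 3.2 kcal/mol. One starting conformer lies behind the barrier. The guess of 6.0 kcal/mol for the barrier was 2.8 kcal/mol too high. The second minimum sits 1.4 kcal/mol below the first. The guess for end minus start, -9.0 kcal/mol, lay 7.6 kcal/mol too low.

Turning to the geometry, C1-H5 forms while Rh5-H5 and Rh5-C1 turn into an agostic contact. Rh5-H5 stands at 1.62 Å at the top, against 1.58 Å at the outset and 1.83 Å at the finish; the guess of 1.71 Å for Rh5-H5 in the transition state came out 0.09 Å too long. Rh5-C1 is 2.29 Å at the outset, 2.25 Å at the top and 2.31 Å at the finish. Rh5-C3 is 2.16 Å at the top and 2.07 Å at the finish. At the outset C3-C1 is 1.37 Å, at the top 1.42 Å, at the finish 1.49 Å. The angle Rh5-H5-C1 passes from 71° at the outset to about 90° at the top and to 98° at the finish. At the top Rh5-P4 stands at 2.33 Å; it is 2.37 Å at the outset and 2.24 Å at the finish, and at the top Rh5-P6 comes to 2.31 Å; it is 2.27 Å at the outset and 2.36 Å at the finish. The saddle-point length of C1-H5 is left out, as the method fixes it less well. At the finish C1-H5 comes to 1.20 Å. At the end H5 and C1 are held by Rh5 in an agostic contact that is not drawn. Forms with the ligands rearranged were not computed.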